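In `CCOC(=O)/[CH:4]=[CH:3]/[CH2:6][S@@:5](C)=[O:2]>>CCOC(=O)[C@@H:4]([CH:3]=[CH2:6])[O:2][S:5]C` the new bond C4-O2 has to be made and C6-S5 has to break. The step drawn here, read from left to right, is a [2,3]-sigmatropic rearrangement of an allylic sulfoxide or selenoxide (the Mislow-Evans type). The reactant is an ethyl ester: the ester carbonyl carbon is attached to C4, and C4 carries one hydrogen and is double-bonded to C3, with the chain drawn trans across that bond. C3 is joined to the methylene carbon C6, which carries S5. S5 bears a methyl group and O2, and it is a stereocentre as drawn. In the product O2 is bonded to C4, which now holds the ester group, a hydrogen, O2 and C3, and is a stereocentre as drawn. C3-C6 rises to a double bond, and C6 ends as the terminal methylene of a vinyl group on C4. C4-C3 drops to a single bond. S5-O2 drops to a single bond, leaving S5 with two neighbours, O2 and its methyl group, in a sulfenate ester. At the saddle point the reacting atoms form a ring of five atoms, and the shape is s-cis: the non-reacting carbonyl group on C4 has its oxygen on the same side of its bond to C4 as the double bond C4-C3. No structure was relaxed in a solvent model: each such model acts on the gas-phase geometries as they are; barriers are told in electronic energy, at B3LYP-D3(BJ)/def2-SVP; a barrier is counted from the reactant at its lowest located minimum. From the gas phase to a conductor-like polarizable continuum model of acetonitrile this step's barrier goes from 12.6 kcal/mol to 16.3 kcal/mol, a shift of +3.7 kcal/mol with the change of medium. Taking the 157 counted steps of the class together, a median shift of +2.8 kcal/mol is found, and a span of +1.9 kcal/mol to +3.4 kcal/mol for eight of ten; this step is one of the counted; it lies above that span. As for a further step of this class, the class's rule gives that step's barrier in the conductor-like model of acetonitrile as the one in the gas phase plus 2.8 kcal/mol; the margin that goes with the estimate is 0.9 kcal/mol, the farthest that the span runs from its median; what the margin covers is the shift's spread among the counted steps, not a model's error. For the step at hand, 12.6 kcal/mol plus 2.8 kcal/mol gives 15.4 kcal/mol, and the calculation in the conductor-like model of acetonitrile has 16.3 kcal/mol; the two lie 0.9 kcal/mol apart, inside the margin; the barrier in the gas phase, left as it is, lies 3.7 kcal/mol from the value computed in the conductor-like model of acetonitrile; a step past the span's end nearer the median may still be inside the margin, which goes by the longer side. B3LYP-D3(BJ)/def2-SVP puts this step's gas-phase barrier too low: on the same geometries ωB97M-V/def2-TZVP gives 26.6 kcal/mol.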